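Which bonds does the step below make and change, and what does the calculation give for its reaction energy? Two groups mark the reacting atoms in `O=[C:8]=[CH:7]F.CC(C)C=[C:3]=[O:5]>>CC(C)/C=[C:3]1/[C@H:7](F)[C:8](=O)[O:5]1`: a fluorine on C7 and an isopropyl group on the carbon next to C3. The step drawn here, read from left to right, is a [2+2] cycloaddition of two ketenes to a 4-alkylidene beta-lactone (the diketene type). On the left stand two separate ketenes. In the fluoroketene, C8 is the central ketene carbon and C7 the terminal one. In the isopropylketene, C3 is the central ketene carbon and O5 its oxygen. On the right stands one molecule with a four-membered ring of C3, C7, C8 and O5. C7-C3 is a new bond, between the terminal carbon of the fluoroketene and the central carbon of the isopropylketene. C8-O5 is also a new bond, and it joins the central carbon of the fluoroketene to the oxygen of the isopropylketene. C7-C8 and C3-O5 are drawn double on the left, and each drops to a single bond. C8 now carries its own oxygen as a carbonyl oxygen beside O5, which makes an ester group inside the ring. Outside the ring, the double bond at C3 is drawn with the isopropyl group on the same side as O5. C7 is a stereocentre in the product, and the drawing gives it one configuration. In this class two molecules become one; both reaction energies are differences between the separate, relaxed molecules of the two sides, product side less reactant side; a single level serves throughout, B3LYP-D3(BJ)/def2-SVP in the gas phase, for geometries and harmonic frequencies too. This step's reaction energy is -40.2 kcal/mol in electronic energy and -35.7 kcal/mol with zero-point energy: a correction of +4.5 kcal/mol. The correction is a change in zero-point energy, the energy that every vibration keeps even at absolute zero: where two molecules join, part of their translation and rotation turns into new vibrations, which add to the product side's zero-point energy. Over all 22,029 computed steps in which two molecules become one, whatever their class, none larger than 28 non-hydrogen atoms, +4.5 kcal/mol is the median correction, and from +3.4 kcal/mol to +5.6 kcal/mol lie four in five; for a step whose class is not counted, that gives: electronic reaction energy plus 4.5 kcal/mol, margin 1.1 kcal/mol. That count is mostly of cycloadditions, though, and a whole class of any kind can lie outside its margin. Narrowed to this class (134 counted steps) the median correction is +4.1 kcal/mol and four in five fall between +3.8 kcal/mol and +4.7 kcal/mol; this step lies inside that range. The finer rule puts the reaction energy with zero-point energy of a further step of the class at its electronic reaction energy plus 4.1 kcal/mol, margin 0.6 kcal/mol, that range's farthest reach from its median; the margins told here describe the correction's spread, not the reaction energy's accuracy. On this step the rule by the count of molecules gives -35.7 kcal/mol, which is the computed value to the tenth. The class's rule yields -40.2 kcal/mol plus 4.1 kcal/mol, that is -36.1 kcal/mol, and leaves 0.4 kcal/mol to the computed -35.7 kcal/mol: inside the class's margin of 0.6 kcal/mol; of the two the rule by the count of molecules lands nearer.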